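Question: given a chain of two computed steps that opens with `C=[C:7]=[CH2:2]` and `[CH3:9][C:4]([NH2:1])=[O:6]`, which bonds change in each step, what molecule does each step give, and how high do the saddle points stand?

Answer. In step 1 H9-C2 and O6-C7 form and C9-H9 breaks. The labels are read off `C=[C:7]=[CH2:2]` and `[CH3:9][C:4](=[O:6])[NH2:1]`. In the allene C7 is the middle carbon, which has a double bond to each neighbour, and C2 is one of the two methylene carbons. In the amide C9 is the methyl carbon, H9 is one of the hydrogens on it, C4 is the carbonyl carbon, O6 the carbonyl oxygen and N1 the nitrogen of the amino group. Written round, the reacting atoms are H9, C2, C7, O6, C4 and C9, and at the saddle point they form a ring of six atoms. What the step leaves behind is one molecule, `C=C(C)OC(=C)N`, or with labels `C=[C:7]([O:6][C:4]([NH2:1])=[CH2:9])[CH3:2]`. In this product C2 is a methyl carbon that carries the former H9, O6 sits between C7 and C4 as an ether oxygen, and C9 is a methylene carbon. The drawings show the rest of the bookkeeping. C9-C4 rises to a double bond, C4-O6 drops to a single bond, and C2-C7 drops to a single bond. The unlabelled methylene group of the allene keeps its double bond to C7, and the amino group stays on C4.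

How far has each changing bond come in the one picture at the saddle point? On the measures used: bond orders are Wiberg bond orders in the IAO basis and charges are IAO charges, at B3LYP-D3(BJ)/def2-SVP on the data set's geometries. The optimised geometry has H9-C2 at 1.33 Å and O6-C7 at 2.00 Å and C9-H9 at 1.50 Å at the saddle point of step 1. For the bonds that are made or broken the calculation finds H9-C2 with a bond order of 0.52, O6-C7 with a bond order of 0.36 and C9-H9 with a bond order of 0.37. The ring bonds that only change their order appear as C9-C4 with a bond order of 1.30, C4-O6 with a bond order of 1.39 and C2-C7 with a bond order of 1.39.

How high is this saddle point? What is given here are electronic energies, without zero-point or thermal corrections, at B3LYP-D3/TZVP in the gas phase, and a barrier counts from the side before its step, each molecule optimised on its own. A trained classifier tied each saddle point to its reaction in the RGD1 data set, which reports no path followed from any of them at a DFT level; the energies, at B3LYP-D3/TZVP, are the set's own; bond orders and charges are ours, at B3LYP-D3(BJ)/def2-SVP on its geometries. The first step comes with a barrier of 45.4 kcal/mol for step 1. Beside it stands a reaction energy of -0.7 kcal/mol for step 1.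

Now the labels are to be carried into the next entry, and that needs a word. One atom, one label, from the first structure to the last: that is our bookkeeping. Among like atoms of a molecule the calculations do not say which one carries a label on.

The second step has `C=[C:7]([O:6][C:4]([NH2:1])=[CH2:9])[CH3:2]` as its only reactant. Here N1 and O6 are both bonded to C4, and O6 is bonded to C7 as well, while N1 and C7 have no bond between them. Which bonds must change to split this molecule in two? In step 2 C7-N1 forms and C7-O6 and C4-N1 break. The reacting atoms C7, N1, C4 and O6 form a ring of four atoms at the saddle point. The product side consists of two molecules, `C=C(C)N` and `C=C=O`, with labels `C=[C:7]([CH3:2])[NH2:1]` and `[O:6]=[C:4]=[CH2:9]`. In the amine C7 carries the amino group of N1, the methyl group of C2 and an unlabelled methylene group by a double bond. In the ketene C4 has two neighbours, O6 and C9, and a double bond is drawn to each. C4-O6 rises to a double bond. The double bond between C4 and C9 is drawn alike on both sides of this step.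

How far has the four-membered ring come at its saddle point? In that picture one finds C7-N1 at 1.82 Å and C7-O6 at 1.83 Å and C4-N1 at 1.47 Å at the saddle point of step 2. In bond orders the changing bonds come out as C7-N1 with a bond order of 0.55, C7-O6 with a bond order of 0.47 and C4-N1 with a bond order of 0.93. The fourth ring bond shows up as C4-O6 with a bond order of 1.23. This step has a barrier of 55.3 kcal/mol for step 2. Next to it stands a reaction energy of 5.0 kcal/mol for step 2. For the back reaction the computed figure is a reverse barrier of 50.3 kcal/mol for step 2. From the first structure to the last, by the labels: H9-C2 and C7-N1 are there at the end and were not at the start; C9-H9 and C4-N1 were there at the start and are not at the end; O6-C7 forms and breaks again on the way.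

What may be said of two such entries once they are laid end to end? No number here says that a molecule would take this road. Each step stands in the data set as an entry of its own, and we have laid them end to end: one entry's product is the next entry's reactant, and its energies in the two entries agree within 0.05 kcal/mol.

Now the heights of the points of this chain, set on one scale. There is the saddle point of step 1 lying 45.4 kcal/mol above the starting molecules. Next comes the product of step 1 lying 0.7 kcal/mol below the starting molecules. From the product of step 1 it is 46.1 kcal/mol back over step 1's saddle point and 55.3 kcal/mol on over step 2's: the way back is the lower one. The saddle point of step 2, 54.6 kcal/mol above the starting molecules, is the highest point of this chain.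

What remains is the ranking of the two steps, the bookkeeping behind the height of the second saddle point, and the closing side. Step 2 has the largest barrier, 55.3 kcal/mol, which is also the largest rise to any later saddle point: judged by electronic energy, it is the slowest step of this chain. Step 2's barrier, 55.3 kcal/mol, is counted from the product of step 1, which lies 0.7 kcal/mol below the starting molecules: so the saddle point of step 2 lies 54.6 kcal/mol above the starting molecules. And for the closing side: the end of this chain lies 4.3 kcal/mol above the starting molecules.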